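The dipole `[O-:8][N+:5]#[C:3]c1ccccc1Cl` offers a chain of three reacting atoms, C3, N5 and O8. C3 carries a phenyl ring with a chlorine at the ortho position, N5 bears the formal positive charge and has only its two neighbours, and O8 is terminal and bears the formal negative charge. The partner `C[C:1]1=[CH:4]C1` has its double bond inside a three-membered ring. C1 carries a methyl group, C4 carries a hydrogen, and the third ring atom is a methylene carbon. Both partners are unsymmetrical, so two pairings can be drawn.

The methyl-bearing carbon at oxygen path, `Clc1ccccc1[C:3]#[N+:5][O-:8].C[C:1]1=[CH:4]C1>>C[C@@:1]12C[C@@H:4]1[C:3](c1ccccc1Cl)=[N:5][O:8]2`, forms C3-C4 and O8-C1 and leads to `C[C@@]12C[C@@H]1C(c1ccccc1Cl)=NO2`. The methyl-bearing carbon at carbon path, `Clc1ccccc1[C:3]#[N+:5][O-:8].C[C:1]1=[CH:4]C1>>C[C@@:1]12C[C@@H:4]1[O:8][N:5]=[C:3]2c1ccccc1Cl`, forms C3-C1 and O8-C4 and leads to `C[C@@:1]12C[C@@H:4]1[O:8][N:5]=[C:3]2c1ccccc1Cl`. In both, the drawn triple bond C3-N5 becomes a double bond, and the alkene bond C1-C4 drops to a single bond. Each product holds a ring of five atoms fused to the three-membered ring, and the two differ in which alkene carbon stands next to oxygen.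

From these structures the forecaster reasoned that the methyl group would push electron density toward the unsubstituted end. That should make C4 the more nucleophilic alkene carbon. C4 should then bond to the electrophilic dipole carbon C3. Oxygen should close onto C1. The forecaster argued that pairing C3 with C1 would force the aryl ring and the methyl group toward each other. The forecaster expected that the methyl-bearing carbon at oxygen path would have the lower barrier. It expected the gap to be the size typical of methyl-substituted alkenes with aryl nitrile oxides and somewhat enlarged by the ortho chlorine.

What follows is electronic energy at ωB97M-V/def2-TZVP on geometries from B3LYP-D3(BJ)/def2-SVP in the gas phase wherever nothing else is named, with each barrier counted from the separated molecules. Turning to the two barriers, the blind forecast that the methyl-bearing carbon at oxygen path would have the lower barrier holds: the barrier in electronic energy above the separated molecules at ωB97M-V/def2-TZVP//B3LYP-D3(BJ)/def2-SVP in the gas phase on the methyl-bearing carbon at oxygen path, 10.0 kcal/mol, is lower than that on the methyl-bearing carbon at carbon path, 11.6 kcal/mol. The blind forecast of 2.5 kcal/mol for the gap by which the methyl-bearing carbon at oxygen path would lie below the other, both barriers taken in electronic energy above the separated molecules at ωB97M-V/def2-TZVP//B3LYP-D3(BJ)/def2-SVP in the gas phase, came out 0.9 kcal/mol too large, which counts as a hit.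

The saddle points themselves come next. Bond orders are Wiberg bond orders in the IAO basis, at B3LYP-D3(BJ)/def2-SVP. Both transition states bring the reacting atoms into a ring of five atoms, made up of C3, N5, O8 and the two alkene carbons. On the route that joins C3 to C4 and O8 to C1, the optimised structure has lengths of 2.27 Å for C3-C4 and 2.44 Å for O8-C1 at the transition state of the methyl-bearing carbon at oxygen path. C3-C4 stands at 24% of its change in bond order, and O8-C1 stands at 17% of its change in bond order.

The other route joins C3 to C1 and O8 to C4, and its optimised structure has lengths of 2.28 Å for C3-C1 and 2.33 Å for O8-C4 at the transition state of the methyl-bearing carbon at carbon path. C3-C1 stands at 23% of its change in bond order, and O8-C4 stands at 21% of its change in bond order. For this pair of bonds, at the transition state of the methyl-bearing carbon at carbon path, C3-C1 and O8-C4 are about equally far along. On the position of the saddle points along the reaction coordinate, the transition state is early in both paths.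

The two products can be set side by side as well: the reaction energy in electronic energy between the separate, relaxed molecules of the two sides at ωB97M-V/def2-TZVP//B3LYP-D3(BJ)/def2-SVP in the gas phase on the methyl-bearing carbon at carbon path, -72.8 kcal/mol, is higher than that on the methyl-bearing carbon at oxygen path, -74.5 kcal/mol. For the two saddle points, the methyl-bearing carbon at oxygen path is favoured over the methyl-bearing carbon at carbon path, of the paths computed, and the barrier in electronic energy above the separated molecules at ωB97M-V/def2-TZVP//B3LYP-D3(BJ)/def2-SVP in the gas phase of the methyl-bearing carbon at carbon path lies 1.6 kcal/mol above that of the methyl-bearing carbon at oxygen path. Repeating the comparison with the functional used for the geometries, the barrier in electronic energy above the separated molecules at B3LYP-D3(BJ)/def2-SVP in the gas phase on the methyl-bearing carbon at carbon path, 7.5 kcal/mol, is higher than that on the methyl-bearing carbon at oxygen path, 6.1 kcal/mol.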